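How large is the barrier of the step `C[C:3](C[CH:6]=[O:7])([NH2:5])[CH2:2]O>>[H]/[N:5]=[C:3](\C)C[CH:6]([OH:7])[CH2:2]O` in two kinds of calculation, where does it stand among the steps of its class, and what is to be allowed for on a next step of that class?

The reactant `C[C:3]([NH2:5])([CH2:2]O)C[CH:6]=[O:7]` is an open-chain amino aldehyde that also carries a hydroxyl group. C3 bears four groups and no hydrogen: a methyl group, the amino group of N5, the hydroxymethyl group whose carbon is C2, and a methylene group that links it to C6. C6 is the aldehyde carbon, double-bonded to O7, and H5 is one of the two hydrogens on N5. What changes in this step is this: a carbon-carbon bond forms, a hydrogen-oxygen bond forms, a carbon-carbon bond breaks, a hydrogen-nitrogen bond breaks, a carbon-nitrogen single bond becomes a double bond and a carbon-oxygen double bond becomes a single bond; the class of this step holds steps that start from one molecule, taken from a public data set and computed anew, that share one pattern of such changes with it. In the steps of one class the same bonds change and the same ones share an atom; the members have at most 10 non-hydrogen atoms.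

The hydroxymethyl group changes its partner: the C3-C2 bond breaks and the C2-C6 bond forms. H5 changes its partner as well: the N5-H5 bond breaks and the O7-H5 bond forms. C3-N5 rises to a double bond, and C6-O7 drops to a single bond. At the transition state the reacting atoms H5, N5, C3, C2, C6 and O7 form a ring of six atoms. The product `[H]/[N:5]=[C:3](\C)C[CH:6]([OH:7])[CH2:2]O` is an imine with one hydrogen on N5, and C6 now bears the hydroxymethyl group and a hydroxyl group.

Barriers from the minimum at the reactant end of the path, in electronic energy, in the gas phase, on geometries optimised at B3LYP-D3(BJ)/def2-SVP. This step's barrier reads 61.5 kcal/mol at B3LYP-D3(BJ)/def2-SVP and 69.4 kcal/mol at ωB97M-V/def2-TZVP, a move by +7.9 kcal/mol. The class's own record, 60 steps computed alike: a median move of +4.8 kcal/mol, eight of ten from +2.3 kcal/mol to +8.0 kcal/mol: this step lies inside that span. For a next step of this class computed alike, add the class's median to its barrier at B3LYP-D3(BJ)/def2-SVP and allow 3.2 kcal/mol either way for the barrier at ωB97M-V/def2-TZVP: eight of ten or more of the counted steps lay inside. This step's own barriers, 61.5 kcal/mol at B3LYP-D3(BJ)/def2-SVP and 69.4 kcal/mol at ωB97M-V/def2-TZVP, differ by 7.9 kcal/mol; the sum with the median, 66.3 kcal/mol, is 3.1 kcal/mol off, within the allowance. The 60 steps counted include this step.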